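Note to self, the step in question: `COC[CH2:3][OH:4].C/[N:7]=[CH:6]/c1cccnc1>>COC[CH:3]=[O:4].C[NH:7][CH2:6]c1cccnc1`.

Left partner. C3 carries O4, with H4 on that oxygen, plus H3, a second hydrogen and a methylene group, and that methylene carries a methoxy group. Right partner. N7 carries a methyl group and is double-bonded to C6. C6 carries one hydrogen and a pyridine ring, joined through a ring carbon with one other ring carbon between it and the ring nitrogen. That ring has six atoms, one of them nitrogen.

Now read the two sides against each other. H4 goes from O4 to N7, and H3 goes from C3 to C6. Two bonds form, H3-C6 and H4-N7, and two break, H3-C3 and O4-H4. C3-O4 rises to a double bond and C6-N7 drops to a single bond. The right side holds an aldehyde that still has its methoxy group and a secondary amine that still has its pyridine ring.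

As drawn, from left to right, this step is an uncatalysed transfer of two hydrogens from an alcohol to an imine.

The saddle point and the minima on both sides were optimised at B3LYP-D3(BJ)/def2-SVP, and every other level here is a single point on those geometries. How high does the saddle point lie above the two separated molecules? How far does that number differ from one level to another? And where does the right side stand against the left?

Unless something else is named, barriers are counted from the separated molecules and given in electronic energy, in the gas phase, at B3LYP-D3(BJ)/def2-SVP.

Start with the same functional on another basis set: from B3LYP-D3(BJ)/def2-SVP to B3LYP-D3(BJ)/def2-TZVP//B3LYP-D3(BJ)/def2-SVP the barrier, counted from the separated molecules, rises by 4.8 kcal/mol; both barriers are in electronic energy in the gas phase. Next, another functional on that same basis set: from B3LYP-D3(BJ)/def2-SVP to M06-2X/def2-TZVP//B3LYP-D3(BJ)/def2-SVP the barrier, counted from the separated molecules, rises by 11.0 kcal/mol; both barriers are in electronic energy in the gas phase. Last, a third functional on a third basis set: from B3LYP-D3(BJ)/def2-SVP to ωB97X-D/6-311+G(d,p)//B3LYP-D3(BJ)/def2-SVP the barrier, counted from the separated molecules, rises by 7.4 kcal/mol; both barriers are in electronic energy in the gas phase.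

Now the barriers themselves, in that same order: level after level on the same structures (the saddle point and the minima on both sides, from B3LYP-D3(BJ)/def2-SVP), the barrier in electronic energy above the separated molecules in the gas phase reads 22.7 kcal/mol at B3LYP-D3(BJ)/def2-SVP, 27.5 kcal/mol at B3LYP-D3(BJ)/def2-TZVP, 33.7 kcal/mol at M06-2X/def2-TZVP and 30.1 kcal/mol at ωB97X-D/6-311+G(d,p).

Then the two sides of the step, with the levels in the same order. The calculation gives a 2.3 kcal/mol reaction energy at B3LYP-D3(BJ)/def2-SVP in the gas phase, in electronic energy, between the separate, relaxed molecules of the two sides. Next comes a 3.7 kcal/mol reaction energy at B3LYP-D3(BJ)/def2-TZVP//B3LYP-D3(BJ)/def2-SVP in the gas phase, in electronic energy, between the separate, relaxed molecules of the two sides. After that stands a 4.1 kcal/mol reaction energy at M06-2X/def2-TZVP//B3LYP-D3(BJ)/def2-SVP in the gas phase, in electronic energy, between the separate, relaxed molecules of the two sides. The row closes with a 1.9 kcal/mol reaction energy at ωB97X-D/6-311+G(d,p)//B3LYP-D3(BJ)/def2-SVP in the gas phase, in electronic energy, between the separate, relaxed molecules of the two sides.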